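Which bonds have to be made and broken in this step, `N[NH:1][C:7](=[O:9])[C:8](O)=[CH2:6]>>N[NH:1][CH2:6][C:8](O)=[C:7]=[O:9]`? N1-C6 has to be made, and N1-C7 has to be broken. A class means here the same pattern of bonds that form, break or change their order, between the same elements; its members are steps of two public data sets, computed anew.

Now, what are you looking at on the left? The reactant is a hydrazide. Its acyl carbon is C7, which holds a double bond to O9, a single bond to C8 and a single bond to N1. And what does N1 carry? It carries one hydrogen and a terminal amino group; that amino nitrogen has no label, and its bonds stay as drawn. C8 bears a hydroxyl group and holds a double bond to C6, and C6 is a methylene end with two hydrogens. Neither structure has a formal charge.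

Where does the nitrogen group go? It passes from C7 to C6, the other end of the three-carbon chain. Count the hydrogens and you find that N1 holds one on both sides and C6 two on both sides, so no hydrogen moves. The carbon chain answers the shift of the nitrogen: C8-C6 drops to a single bond, and C7-C8 rises to a double bond. At the saddle point, N1, C7, C8 and C6 form a ring of four atoms, and C7-O9 lies outside that ring.

What do you have on the right, then? You have a hydroxy ketene with a hydrazine unit on its methylene carbon. C7 now bears C8 and O9, each by a double bond, and C6 stands between N1 and C8.

Geometries from B3LYP-D3(BJ)/def2-SVP; on them electronic energies in the gas phase, barriers from the minimum at the reactant end of the path. The barrier of this step: 72.7 kcal/mol at M06-2X/def2-TZVP; 71.9 kcal/mol at ωB97M-V/def2-TZVP; the move, -0.8 kcal/mol. Of its class 181 steps are computed alike: for them that move has a median of -1.5 kcal/mol, and eight of ten lie between -2.2 kcal/mol and -0.9 kcal/mol: this step lies over the upper end of that span. A next step of this class computed alike: its barrier at M06-2X/def2-TZVP plus the class's median, give or take 0.7 kcal/mol, is what to expect at ωB97M-V/def2-TZVP: it held in eight of ten or more of these steps. For this step too the sum came within the allowance: 71.2 kcal/mol, 0.7 kcal/mol from its barrier at ωB97M-V/def2-TZVP; the allowance is the longer of the span's two sides, so a step beyond the span's nearer end can still lie within the allowance; without the median added the miss is 0.8 kcal/mol; this step is itself among the 181 steps counted.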